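The first thought on seeing this step goes to the allyl group on the ring oxygen: `n1c(N)[n:3][c:10]([cH:5][c:9]1[O:2][CH2:1][CH:8]=[CH2:7])SC1=C(N2[C@@H](SC1)[C@H](NC(/C(c1nc(sc1Cl)N)=N\O)=O)C2=O)C(O)=O>>O=C1[C@@H](NC(=O)/C(c2nc(N)sc2Cl)=N\O)[C@H]2N1C(=C(CS2)S[C:10]1[C@@H:5]([C:9](N=C(N)[N:3]=1)=[O:2])[CH2:7][CH:8]=[CH2:1])C(=O)O`. The step is a Claisen shift of an allyl aryl ether.

In the reactant, O2 links C1 of the allyl group to C9 of the ring, and C5 is the ring carbon between C9 and C10, with its hydrogen. In the product, the allyl group stands on C5 through C7, and C5 keeps its hydrogen. C7-C5 forms and C1-O2 breaks. O2-C9 becomes a double bond, as do C10-N3 and C8-C1, and C7-C8 falls to a single bond.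

The forecaster thought of one thermal, concerted migration of the allyl group from O2 to C5. It reasoned that this diazine ring would have less stabilisation to lose than a benzene ring. It reasoned as well that the amino group would push C5 further as the one nucleophilic ring carbon. These features should lower the barrier a little relative to a plain allyl aryl ether. The forecaster judged that the step would have to give up that stabilisation in the gas phase, and it reasoned from gas-phase barriers of such migrations to its figure.

The forecaster pictured a dissociative-leaning transition state. The bond to oxygen should be stretched substantially, and the new carbon-carbon bond should be long. The forecaster reasoned that the ring would resist bonding at C5, so it expected C7-C5 to be the longer of the two. Good leaving ability of oxygen in this electron-poor heterocycle should favour advanced cleavage of C1-O2.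

For the figures that come now, numbers mean gas-phase electronic energy, counted from the path's first minimum. A neural network potential named OrbMol v2 supplied both geometries and energies.

Turning to the height of the step, the calculation gives a 39.4 kcal/mol barrier. The blind forecast of 34.0 kcal/mol for the barrier lies 5.4 kcal/mol under the calculated value. The energy balance of the step is a reaction energy of 4.8 kcal/mol, from one end of the path to the other. The barrier rests on a single initial conformer.

The next question is how far the bonds have changed, and GFN2-xTB provided the Wiberg bond orders. For the two bonds that form and break, the computed structure has C7-C5 with a bond order of 0.32 in the transition structure and C1-O2 with a bond order of 0.35. The ring bonds to C5 come as C9-C5 with a bond order of 1.19 and C5-C10 with a bond order of 1.24. The atoms O2 and N3 enter with O2-C9 with a bond order of 1.41 and C10-N3 with a bond order of 1.50. The allyl chain shows C8-C1 with a bond order of 1.43 and C7-C8 with a bond order of 1.51.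

That leaves the distances. The new carbon-carbon bond appears in the calculated geometry as C7-C5 measuring 1.55 Å at the end of the path, set against C7-C5 measuring 2.22 Å at the saddle. The forecast of 2.35 Å for C7-C5 is 0.13 Å longer than the calculated value. On the bond to oxygen, the optimised structures have C1-O2 at 1.44 Å at the reactant end of the path, set against C1-O2 measuring 2.02 Å in the transition state. The guess of 2.15 Å for C1-O2 is 0.13 Å longer than the calculated value. The potential was built to copy ωB97M-V in def2-TZVPD. A correction fitted to DFT on steps of this kind lowered the energy of the saddle point by three tenths of a kcal/mol.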